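`C[C@:9](Oc1ccccc1)([CH2:1][CH:5]=[CH2:7])[CH:2]=[CH2:3]`

I start with the drawing. C9 is a quaternary carbon. It carries a methyl group, a phenoxy group, a vinyl group through C2 and an allyl group through C1. C3 and C7 are the terminal alkene carbons of those two arms.

Here is the step as drawn: `C[C@:9](Oc1ccccc1)([CH2:1][CH:5]=[CH2:7])[CH:2]=[CH2:3]>>C/[C:9](Oc1ccccc1)=[CH:2]\[CH2:3][CH2:7][CH:5]=[CH2:1]`.

I read the changes off both sides. C7-C3 forms. C1-C9 breaks. C5-C1 rises to a double bond, and so does C9-C2. C7-C5 drops to a single bond, and so does C2-C3. The methyl and phenoxy groups stay on C9.

As drawn, from left to right, this step is a Cope rearrangement.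

Now my questions. How high is the barrier? The saddle point is one point, so which number do I quote for it? Where does each kind of energy place it? From where do I count? Where does the step end?

I fix my terms before any number: unless the sentence names something else, read every energy as electronic energy at ωB97M-V/def2-TZVP on geometries from B3LYP-D3(BJ)/def2-SVP in the gas phase and every barrier as measured from the reactant at its lowest located minimum.

I begin with the bare electronic energy. The saddle point stands at a barrier of 36.9 kcal/mol at ωB97M-V/def2-TZVP//B3LYP-D3(BJ)/def2-SVP in the gas phase, in electronic energy, above the reactant at its lowest located minimum.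

Next I bring in vibration. Zero-point energy is the energy of vibration that a molecule keeps in its lowest vibrational state. With that term in place, the step has a barrier of 36.1 kcal/mol at ωB97M-V/def2-TZVP//B3LYP-D3(BJ)/def2-SVP in the gas phase, in electronic energy with zero-point energy, above the reactant at its lowest located minimum. At B3LYP-D3(BJ)/def2-SVP in the gas phase, electronic energy with zero-point energy in place of electronic energy moves the barrier, counted from the reactant at its lowest located minimum, by 0.8 kcal/mol: the two values count as about the same.

Enthalpy is my next stop. Here the step has a barrier of 35.5 kcal/mol at ωB97M-V/def2-TZVP//B3LYP-D3(BJ)/def2-SVP in the gas phase, in enthalpy, above the reactant at its lowest located minimum. At B3LYP-D3(BJ)/def2-SVP in the gas phase, enthalpy in place of electronic energy lowers the barrier, counted from the reactant at its lowest located minimum, by 1.4 kcal/mol.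

Then I go to free energy. The calculation places the saddle point at a barrier of 37.3 kcal/mol at ωB97M-V/def2-TZVP//B3LYP-D3(BJ)/def2-SVP in the gas phase, in free energy (harmonic, 1 atm), above the reactant at its lowest located minimum. At B3LYP-D3(BJ)/def2-SVP in the gas phase, free energy (harmonic, 1 atm) in place of electronic energy moves the barrier, counted from the reactant at its lowest located minimum, by 0.4 kcal/mol: the two values count as about the same.

I take up the treatment of low modes. That treatment brings a barrier of 37.0 kcal/mol at ωB97M-V/def2-TZVP//B3LYP-D3(BJ)/def2-SVP in the gas phase, in free energy (low modes after Grimme, 1 atm), above the reactant at its lowest located minimum. At B3LYP-D3(BJ)/def2-SVP in the gas phase, free energy (low modes after Grimme, 1 atm) in place of electronic energy moves the barrier, counted from the reactant at its lowest located minimum, by 0.1 kcal/mol: the two values count as about the same.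

The standard state is my last term. With harmonic modes, I write down a barrier of 37.3 kcal/mol at ωB97M-V/def2-TZVP//B3LYP-D3(BJ)/def2-SVP in the gas phase, in free energy (harmonic, 1 M), above the reactant at its lowest located minimum. With the low-mode treatment, I write down a barrier of 37.0 kcal/mol at ωB97M-V/def2-TZVP//B3LYP-D3(BJ)/def2-SVP in the gas phase, in free energy (low modes after Grimme, 1 M), above the reactant at its lowest located minimum.

Now the starting point. Everything so far counts from the reactant at its lowest located minimum. The path has a start of its own, the minimum at its reactant end. That zero gives a barrier of 36.4 kcal/mol at ωB97M-V/def2-TZVP//B3LYP-D3(BJ)/def2-SVP in the gas phase, in electronic energy, above the minimum at the reactant end of the path.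

Where does the step lead? The step has a reaction energy of -3.8 kcal/mol at ωB97M-V/def2-TZVP//B3LYP-D3(BJ)/def2-SVP in the gas phase, in electronic energy, between the minima at the two ends of the path. It also has a reaction energy of -5.2 kcal/mol at B3LYP-D3(BJ)/def2-SVP in the gas phase, in electronic energy, between the minima at the two ends of the path.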